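`C[CH:1]=[N+:2]=[N-:6].CCO[C:3]#[CH:9]>>CCO[C:3]1=[CH:9][N:6]=[N:2][C@@H:1]1C`

`COC(=O)[CH:1]=[N+:2]=[N-:6].CCO[C:3]#[CH:9]>>CCO[C:3]1=[CH:9][N:6]=[N:2][C@H:1]1C(=O)OC`

Read from left to right, both reactions drawn here are of one class: each is a 1,3-dipolar cycloaddition of a diazo compound to an alkyne.

The alkyne is the same in both reactions: a terminal alkyne with an ethoxy group on C3 and a hydrogen on C9. The diazo compound in each case has a three-atom chain C1, N2, N6, with a formal plus charge on N2, a formal minus charge on N6 and one hydrogen on C1. In the methyl member the diazo compound is diazoethane; in the methoxycarbonyl member it is methyl diazoacetate. In both reactions two bonds form, C1-C3 and N6-C9, and no bond breaks as drawn. C1-N2 drops to a single bond, C3-C9 drops to a double bond, and the drawn product carries no formal charges. The one thing changed is the group on C1: a methyl group in the methyl member, and in the methoxycarbonyl member a methoxycarbonyl group joined through its carbonyl carbon. The changed group therefore sits directly on an atom that gains a bond. Each product is a five-membered ring of three carbons and two nitrogens: C1 carries a hydrogen and the changed group, C3 the ethoxy group, C9 a hydrogen, and N2 and N6 are joined by a double bond.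

Gaps of 1.0 kcal/mol or less are left uncalled; the barriers are told at B3LYP-D3(BJ)/def2-SVP, in the gas phase, all of them; the two barriers have one kind of zero: the separated molecules; the geometries come from B3LYP-D3(BJ)/def2-SVP for both kinds of energy, the harmonic frequencies from the same level; the free energies are for 298.15 K, each molecule taken as an ideal gas at 1 atm; the free energy, unlike the electronic energy, counts that two separate molecules give up free motion to reach one saddle point.

The methyl member comes to a barrier of 9.6 kcal/mol in electronic energy, the methoxycarbonyl member to one of 15.5 kcal/mol; between the two lies a gap of 5.9 kcal/mol, the methyl member being the lower.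

For the methyl member the barrier in free energy is 23.1 kcal/mol, for the methoxycarbonyl member it is 27.8 kcal/mol; between the two lies a gap of 4.7 kcal/mol, the methyl member being the lower.

The barriers move by +13.5 kcal/mol for the methyl member and by +12.3 kcal/mol for the methoxycarbonyl member between electronic energy and free energy; the gap between the two, counted as the methoxycarbonyl member's barrier less the methyl member's, changes from +5.9 kcal/mol to +4.7 kcal/mol, by 1.2 kcal/mol.

Among 327 counted pairs that 313 reactions of the class form, the median size of a barrier's move is 12.8 kcal/mol, that of a gap's move 0.6 kcal/mol; 1.1 kcal/mol or less holds for eight of ten gaps; counted over the 226 pairs whose gap is called in electronic energy: the same order in free energy in 196, the other order in none, too close to call in 30; the count holds this pair too.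

As for a further pair of this class, the estimate of the gap in free energy is the gap in electronic energy, to within 1.1 kcal/mol in eight cases of ten; against a gap's 0.6 kcal/mol, a barrier's own median move is 12.8 kcal/mol: twice as much or more; how true the harmonic treatment is lies outside these numbers.

The gap of this pair moves by 1.2 kcal/mol, which lies beyond the 1.1 kcal/mol of eight in ten; the methyl member has the lower barrier in electronic energy and in free energy alike: the order holds.

How often such an estimate holds was counted on some computed cases of the class; for further cases it may hold less often.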